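`Br[C:5]([CH:6]=[CH2:7])=[CH2:1].CCC(=O)/[CH:2]=[CH:3]/C`

The bonds we have to make are C7-C3 and C1-C2, and here is the step on the board: `Br[C:5]([CH:6]=[CH2:7])=[CH2:1].CCC(=O)/[CH:2]=[CH:3]/C>>CCC(=O)[C@H:2]1[CH2:1][C:5](Br)=[CH:6][CH2:7][C@@H:3]1C`.

The step drawn here, read from left to right, is a Diels-Alder reaction.

Let us read the structures slowly. In the bromo compound, C5 carries the bromine and stands between two double bonds, C5-C1 and C6-C7. In the ketone, C2 carries the propanoyl group, C3 carries a methyl group, and the two are joined by a double bond. On the right of the arrow we find a six-membered ring running through C2, C1, C5, C6, C7 and C3. C5-C1, C7-C6 and C3-C2 each drop to a single bond, and C6-C5 rises to a double bond. The bromine stays on C5, now on the one double bond of the ring. The transition state we are looking at is endo, with the ketone's carbonyl group s-cis to the C2-C3 double bond, and its reacting atoms form a ring of six.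

Now the questions. How high is this saddle point? From which starting point do we count it? How much does the figure move when we keep the geometries and change the level? And where does the step end?

Before any number, we fix our terms: the level is ωB97M-V/def2-TZVP//B3LYP-D3(BJ)/def2-SVP in the gas phase, the energies are given in electronic energy and a barrier is counted from the separated molecules, unless something else is named. For this saddle point the calculation gives a barrier of 17.9 kcal/mol above the separated molecules, in electronic energy at ωB97M-V/def2-TZVP//B3LYP-D3(BJ)/def2-SVP in the gas phase.

The two partners also form a complex, and that minimum at the reactant end of the path is a starting point of its own. Counting from there, we write a barrier of 21.4 kcal/mol above the complex of the two partners, in electronic energy at ωB97M-V/def2-TZVP//B3LYP-D3(BJ)/def2-SVP in the gas phase.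

How far apart do the two zeros lie at the level of the geometries? Counted from the complex of the two partners the barrier in electronic energy at B3LYP-D3(BJ)/def2-SVP in the gas phase is 4.8 kcal/mol higher than counted from the separated molecules. Keep basis-set superposition in mind: with a double-zeta basis, partners that sit close use each other's basis functions, so the complex and the saddle point both come out a few kcal/mol too low relative to the separated molecules.

Now we leave the starting point alone and turn to the level. We put the four values side by side on the board: the barrier in electronic energy above the separated molecules in the gas phase, always with the saddle point and the minima on both sides as optimised at B3LYP-D3(BJ)/def2-SVP, comes to 11.2 kcal/mol at B3LYP-D3(BJ)/def2-SVP, 17.2 kcal/mol at M06-2X/def2-TZVP, 12.8 kcal/mol at PBE0-D3(BJ)/def2-TZVP and 17.9 kcal/mol at ωB97M-V/def2-TZVP.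

Two of those steps deserve a line each. From B3LYP-D3(BJ)/def2-SVP to M06-2X/def2-TZVP//B3LYP-D3(BJ)/def2-SVP the barrier, counted from the separated molecules, rises by 6.0 kcal/mol; both barriers are in electronic energy in the gas phase. From B3LYP-D3(BJ)/def2-SVP to PBE0-D3(BJ)/def2-TZVP//B3LYP-D3(BJ)/def2-SVP the barrier, counted from the separated molecules, rises by 1.6 kcal/mol; both barriers are in electronic energy in the gas phase.

That leaves the far end of the path, with the new ring closed. The path ends with a reaction energy of -35.9 kcal/mol between the minima at the two ends of the path, in electronic energy at ωB97M-V/def2-TZVP//B3LYP-D3(BJ)/def2-SVP in the gas phase. We also note a reaction energy of -33.5 kcal/mol between the minima at the two ends of the path, in electronic energy at B3LYP-D3(BJ)/def2-SVP in the gas phase.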